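Question: in the reaction `Br[C:7]#[N+:9][O-:2].O=[N+]([O-])/[CH:6]=[CH:3]/C1CC1>>O=[N+]([O-])[C@@H:6]1[C:7](Br)=[N:9][O:2][C@H:3]1C1CC1`, which bonds change, and how high is the barrier of this step?

Answer: On the left, the bromine sits on C7, one end of the three-atom chain C7, N9, O2. C7 is triply bonded to N9, which bears a formal positive charge, and N9 is bonded to O2, which bears a formal negative charge. The other partner is an alkene, drawn trans, whose C6 carries the nitro group and whose C3 carries the cyclopropyl group; each of these two carbons also bears one hydrogen. The chain offers two ends, C7 and O2, and the alkene offers two carbons, C6 and C3.

On the right, C7 is bonded to C6 and O2 is bonded to C3, so the bromine-bearing carbon has joined the nitro-bearing carbon, and the oxygen has joined the cyclopropyl-bearing carbon. The drawn product holds a five-membered ring of C3, C6, C7, N9 and O2. The formal charges of the chain are gone from that ring, while the nitro group keeps its own. Two bonds form, C7-C6 and O2-C3. C7-N9 drops to a double bond, and C6-C3 drops to a single bond. The bromine stays on C7, the nitro group on C6 and the cyclopropyl group on C3, and C6 and C3 are stereocentres in the product as drawn.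

At the saddle point, the calculation has the reacting atoms in a ring of five atoms.

No structure was relaxed in a solvent: each number there rests on single points at the gas-phase geometries and is set against the gas phase; energies are electronic, at B3LYP-D3(BJ)/def2-SVP, the barrier counted from the complex of the two partners; 0.5 kcal/mol or less counts as about the same. For the step drawn, the calculation gives a barrier of 14.0 kcal/mol in the gas phase. Acetonitrile lowers the barrier by 0.4 kcal/mol in the conductor-like model and lowers it by 0.8 kcal/mol in SMD: the first counts as about the same as in the gas phase. Toluene lowers the barrier by 0.2 kcal/mol in the conductor-like model and lowers it by 0.1 kcal/mol in SMD: both count as about the same as in the gas phase. Acetonitrile and toluene leave the barrier about where the other does, 0.2 kcal/mol apart, both in the conductor-like model. By charge is meant the IAO charge. The labelled atoms are C7, N9 and O2 of the bromine-bearing partner and C6 and C3 of the alkene, and at them C7-C6 and O2-C3 form, C7-N9 drops to a double bond and C6-C3 drops to a single bond. The labelled atoms bear 0.21 e less charge, whatever its sign, at the transition state than at the reactant end of the path. In every 100 steps computed alike whose labelled atoms bear over 0.10 e less charge, signs aside, at the transition state, acetonitrile in the conductor-like model lowers the barrier in 31, raises it in 33 and leaves it about the same in 36: this step belongs to the 36 with about the same barrier; in SMD acetonitrile lowers this step's barrier.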